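What bonds have to be made and broken to carry `CCOc1cc[c:3]([O:9]/[C:6](C(F)(F)F)=[N:8]/C)cc1>>CCOc1cc[c:3]([N:8](C)[C:6](C(F)(F)F)=[O:9])cc1` from the left side to the right, and how high is the barrier?

One bond forms and one breaks at the ring carbon: C3-N8 forms and C3-O9 breaks. Two further changes lie in the chain that links O9 to N8: O9-C6 rises to a double bond and C6-N8 drops to a single bond.

Now read the left side atom by atom. There is a six-membered carbon ring with two substituents opposite each other, an ethoxy group on one side and the oxygen O9 on C3. O9 is joined to C6. C6 carries a trifluoromethyl group and a double bond to N8, and N8 bears a methyl group.

Then read the right side in the same way. The ring now stands on N8, and N8 keeps its methyl group. C6 keeps its trifluoromethyl group and carries O9 as a carbonyl oxygen. So C6 begins with its double bond to nitrogen and ends with its double bond to oxygen.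

Nothing enters and nothing leaves, which makes the two sides isomers. The ethoxy group, the methyl group and the trifluoromethyl group change no bond of their own, and the ring keeps its six carbons. The whole event is C3 leaving the oxygen end of a three-atom chain and being bound at the nitrogen end of that same chain. What does that shift cost?

Energies are electronic, at B3LYP-D3(BJ)/def2-SVP; the barrier is counted from the minimum at the reactant end of the path; each number in a solvent rests on single points at the gas-phase geometries and is set against the gas phase; 0.5 kcal/mol or less counts as about the same. The calculation gives this shift of C3 from O9 to N8 a barrier of 45.8 kcal/mol in the gas phase. For acetonitrile, the conductor-like model lowers the barrier by 0.5 kcal/mol; SMD lowers it by 0.7 kcal/mol: the first counts as about the same as in the gas phase. For toluene, the conductor-like model lowers the barrier by 0.2 kcal/mol; SMD lowers it by 0.7 kcal/mol: the first counts as about the same as in the gas phase. Between the two solvents in the conductor-like model the barrier differs by 0.3 kcal/mol, which counts as about the same. By charge is meant the IAO charge. As drawn, the labelled atoms are the ring carbon C3, the oxygen O9, the carbon C6 and the nitrogen N8: at them C3-N8 forms, C3-O9 breaks, O9-C6 rises to a double bond and C6-N8 drops to a single bond. The labelled atoms bear about as much charge, whatever its sign, at the transition state as at the reactant end of the path. Of every 100 steps computed alike whose labelled atoms bear about as much charge, signs aside, at the transition state, acetonitrile in the conductor-like model lowers the barrier in 47, leaves it about the same in 35 and raises it in 18: this step is one of the 35 with about the same barrier; in SMD acetonitrile lowers this step's barrier.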